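`[H]/N=[C:1]([OH:9])\[C:3](C)=[CH:4]\C`

Begin with a ring of four reacting atoms at the saddle point of this step, C1, C3, C4 and O9, and with the reaction as drawn: `[H]/N=[C:1]([OH:9])\[C:3](C)=[CH:4]\C>>C[CH:4]([OH:9])[C:3](C)=[C:1]=N`. A class here gathers steps in which the same bonds change; in this step a carbon-oxygen bond forms, a carbon-oxygen bond breaks, a carbon-carbon single bond becomes a double bond and a carbon-carbon double bond becomes a single bond; its fellow members are steps that start from one molecule, from two public data sets, recomputed here. The class takes in which changing bonds share an atom and leaves out all else in a structure; in size the members go up to 10 non-hydrogen atoms.

What is the starting molecule? It is an open chain of seven non-hydrogen atoms: five carbons, one nitrogen and one oxygen. Formal charges? There are none in either structure. C1 carries the hydroxyl oxygen O9, has a double bond to a nitrogen that bears one hydrogen, and is joined by a single bond to C3. And C3? Count its neighbours: C1, C4 and a methyl carbon, with a double bond to C4. C4 bears one hydrogen and a second methyl group. Where do O9 and C4 stand in the reactant? They are unbonded, and the chain links them through C1 and C3. Which bonds change, then? The new C4-O9 bond forms, and C1-O9 breaks. C3-C4 drops to a single bond, and C1-C3 rises to a double bond. What is new in the product? C4 now bears the hydroxyl group along with its hydrogen and methyl group, and C1 now stands between two double bonds, one to C3 and one to the nitrogen.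

The two barriers are taken from the minimum at the reactant end of the path; one level serves throughout, B3LYP-D3(BJ)/def2-SVP in the gas phase, for geometries and harmonic frequencies too; in this class one molecule passes through the saddle point. To the electronic barrier is added the change in zero-point energy, the energy that a molecule's vibrations keep even at absolute zero. This step's barrier is 74.9 kcal/mol in electronic energy and 72.1 kcal/mol with zero-point energy: a correction of -2.8 kcal/mol. Counted over 284 of the class's steps, the correction has a median of -2.5 kcal/mol; the middle four fifths reach from -3.2 kcal/mol to -1.6 kcal/mol; the step told here lies inside that range. The rule to carry over: electronic barrier less 2.5 kcal/mol gives the barrier with zero-point energy, within 0.9 kcal/mol for at least four in five counted steps. For this step the median correction gives 72.4 kcal/mol, the computed barrier 72.1 kcal/mol: a gap of 0.3 kcal/mol, inside the margin.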